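Let us put the reaction on the board: `[C@@H](C([O-:9])=O)(ON1[C@@H]2C(C)=C[C@H](N(C2)C1=O)C(=O)N)F.C=C[CH2:4][Br:7]>>C=C[CH2:4][O:9]C([C@@H](F)ON1[C@H]2CN([C@H](C(N)=O)C=C2C)C1=O)=O.[Br-:7]`.

The forecaster thought of a bare anion meeting a neutral partner. Reading the drawing ourselves, we find O9 on the carboxylate of the substrate, and C4 is the methylene carbon that carries Br7 in the allyl bromide. The O9-C4 bond forms and C4-Br7 breaks. The drawing shows a halide displacement at carbon by a carboxylate.

Now we go through the forecaster's reasoning on the height of the barrier. The forecaster reasoned that the fluorine and the oxygen substituent beside the carboxylate would weaken it as a nucleophile. The forecaster expected the neighbouring vinyl group to help at C4 and to lower the barrier relative to a simple primary bromide. The forecaster judged that ion-dipole attraction would offset much of the intrinsic barrier. It reasoned that the electronic energy of the saddle point should lie close to that of the separated partners. Lost translational and rotational entropy would then add a cost on top of that. The forecaster also expected the substrate to give up some internal stabilisation between its amide and its carboxylate, which would raise the barrier slightly.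

For the geometry, the forecaster pictured an early, loose allylic transition state. The forecaster expected a stretched C4-Br7 bond and a long forming O9-C4 bond.

Now we turn to the calculation. The origin of both energies and geometries is the neural network potential OrbMol v2. Energies are gas-phase free energy (Grimme's treatment of low modes, 298 K, 1 atm), counted from the isolated molecules, where nothing else is named.

How high is the climb? The calculation arrives at a 16.7 kcal/mol barrier. The blind guess of 13.0 kcal/mol for the barrier proved 3.7 kcal/mol too low. Between the two sides of the equation on the board stands a 4.3 kcal/mol reaction energy between the isolated, relaxed molecules of the two sides. The path was traced from one starting conformer.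

What does the saddle point look like? The three reacting atoms stand with O9-C4-Br7 at 170° in the transition structure. The charges and the Wiberg bond orders stem from GFN2-xTB. On that scale we read a bond order of 0.28 for O9-C4 in the transition structure and a bond order of 0.49 for C4-Br7. As for the two partners, the substrate has given up charge at the saddle point, and the allyl bromide has taken up charge at the transition state.

Now the lengths, taking the bromine side of the board. In the reactant we read C4-Br7 at 1.98 Å at the reactant end of the path, and the computed saddle point shows a C4-Br7 separation of 2.48 Å in the transition structure. The guess of 2.36 Å for C4-Br7 was 0.12 Å too short.

On the oxygen side, the product has O9-C4 measuring 1.46 Å at the product end of the path, and the saddle point shows an O9-C4 distance of 2.04 Å at the saddle point. The guess of 2.05 Å for O9-C4 lay 0.01 Å too long. The potential imitates ωB97M-V with def2-TZVPD. The uphill reaction energy belongs to the gas phase, where nothing solvates the small halide ion; in a polar solvent such an alkylation as a rule runs downhill.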